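What exactly changes between the two sides of this step, atom by atom?

The groups at the reacting atoms can be read straight from the drawing: `C[CH:9](C)[C:4](C)(C)[Se@:8](C)=[O:6]>>C[C:9](C)=[C:4](C)C.C[Se:8][OH:6]`.

As drawn, from left to right, this step is a selenoxide syn elimination.

On the left stands one molecule, `C[CH:9](C)[C:4](C)(C)[Se@:8](C)=[O:6]`. C4 carries two methyl groups and Se8, and its neighbour C9 carries two methyl groups and H9. Se8 also carries a methyl group and O6, and the selenium-oxygen bond is drawn double. On the right stand two molecules. One is `C[C:9](C)=[C:4](C)C`, with two methyl groups on each of C4 and C9. The other is `C[Se:8][OH:6]`, in which Se8 carries a methyl group and a single bond to O6, and O6 carries the former H9. H9 passes from C9 to O6: H9-O6 forms and H9-C9 breaks. C4-Se8 breaks as well, and C4-C9 rises to a double bond.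

A reaction energy is the difference between the separate, relaxed molecules of the two sides; the comparison is of electronic energies in the gas phase; one set of geometries, optimised at B3LYP-D3(BJ)/def2-SVP, serves both levels.

This step's reaction energy reads -0.6 kcal/mol at M06-2X/def2-TZVP and 0.3 kcal/mol at ωB97M-V/def2-TZVP; the shift is +0.9 kcal/mol; the two levels give the reaction energy opposite signs.

For this class (99 counted steps), the median shift is +1.0 kcal/mol, with eight of ten between +0.6 kcal/mol and +1.4 kcal/mol; this step, one of those counted, lies inside that span.

For a further step of this class, its reaction energy at M06-2X/def2-TZVP plus 1.0 kcal/mol stands for the one at ωB97M-V/def2-TZVP, give or take 0.4 kcal/mol, as far as that span reaches from the median; what the margin covers is the shift's spread among the counted steps, not the error of either level.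

Worked on this step, -0.6 kcal/mol plus 1.0 kcal/mol makes 0.4 kcal/mol; at ωB97M-V/def2-TZVP the calculation gives 0.3 kcal/mol, a gap of 0.1 kcal/mol, inside the margin.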